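`CN(C)C(=O)[C@H]1C[C@@H:3]2[C:1](=O)[O:5][C@H:7]1[CH:2]=[CH:8]2`

C3-C1 and C7-O5 are the two bonds that have to break, and none has to form: `CN(C)C(=O)[C@H]1C[C@@H:3]2[C:1](=O)[O:5][C@H:7]1[CH:2]=[CH:8]2>>O=[C:1]=[O:5].CN(C)C(=O)[C@H]1C[CH:3]=[CH:8][CH:2]=[CH:7]1`. As drawn, from left to right, this step is a retro-Diels-Alder loss of carbon dioxide from the bicyclic adduct of a 2-pyrone and an alkene. In the reactant, C3 and C7 are the bridgeheads of the bicyclic skeleton, and each carries one hydrogen. One bridge runs through C1 and O5 and holds the lactone unit, with its carbonyl group on C1. A second bridge runs through C8 and C2 and holds the carbon-carbon double bond. The third bridge consists of a methylene group bonded to C3 and a ring carbon bonded to C7, and that ring carbon carries the dimethylamide group. Both breaking bonds lie in the same bridge, one at each of its ends: C3-C1 is a carbon-carbon bond and C7-O5 a carbon-oxygen bond. No atom bears a formal charge in any of the three species.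

The drawn products show what else has to change. C1 and O5 end up in carbon dioxide, where O5-C1 rises to a double bond. In the remaining ring, C3-C8 and C2-C7 rise to double bonds and C8-C2 drops to a single bond. The ring of the amide product has six atoms, and the dimethylamide group stays on it.

The level is B3LYP-D3(BJ)/def2-SVP in the gas phase and the energies are given in electronic energy, unless something else is named; a barrier is counted from the minimum at the reactant end of the path. The bond orders are of Wiberg's kind, in the IAO basis. C3-C1 and C7-O5 are the bonds to watch on the climb. At 27% of the stretch of the path in which the bonds change the electronic energy at B3LYP-D3(BJ)/def2-SVP in the gas phase is 24.1 kcal/mol above the minimum at the reactant end of the path, with C3-C1 at 1.58 Å (bond order 0.86), C7-O5 at 1.94 Å (0.59). Where does the transition state lie? The transition state lies at 51% of the stretch of the path in which the bonds change. How high is the barrier? The calculation gives a barrier in electronic energy above the minimum at the reactant end of the path at B3LYP-D3(BJ)/def2-SVP in the gas phase that comes to 31.6 kcal/mol. Beside it stands a barrier in electronic energy above the minimum at the reactant end of the path at ωB97M-V/def2-TZVP//B3LYP-D3(BJ)/def2-SVP in the gas phase that comes to 38.8 kcal/mol. Turning again to C3-C1 and C7-O5, at 51% of the stretch of the path in which the bonds change the electronic energy at B3LYP-D3(BJ)/def2-SVP in the gas phase is 31.6 kcal/mol above the minimum at the reactant end of the path, with C3-C1 at 1.77 Å (bond order 0.60), C7-O5 at 2.19 Å (0.26). At 51% of that stretch the path is not yet at its end: the energy there lies 40.1 kcal/mol above the minimum at the product end of the path. The step has a -8.5 kcal/mol reaction energy in electronic energy between the minima at the two ends of the path at B3LYP-D3(BJ)/def2-SVP in the gas phase.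

Do C3-C1 and C7-O5 change together or one after the other? Along the path C3-C1 lags behind C7-O5. C7-O5 is half changed at 38% of the stretch of the path in which the bonds change, and C3-C1 is half changed at 60% of that stretch. The path has a single stage. How far have the two breaking bonds come at the transition state? The two breaking bonds have made 53% of their change in bond order at the transition state, on average: by that measure (under 40% early, over 60% late) it is central; where it lies on the way, in per cent of the stretch, is another measure.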